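How high is the barrier of this step, and what exactly does that number count?

Let us start with the drawings. In `C[CH:6]=[C:5]=O`, C6 carries a methyl group and a hydrogen and is double-bonded to C5, which holds the carbonyl oxygen. In `CC(C)(C)C[CH:4]=[O:3]`, C4 is the aldehyde carbon, with a hydrogen and a neopentyl group on it and O3 double-bonded to it. C6-C4 and C5-O3 form, while C6-C5 and C4-O3 each drop to a single bond. The product `C[C@@H]1C(=O)O[C@H]1CC(C)(C)C` is drawn with a four-membered ring.

From these structures one would expect the methyl group on C6 to lower the barrier a little. The forecaster thought the neopentyl group should hardly change its height. It reasoned that an ordinary aliphatic aldehyde would give no strong electronic push. The forecaster reasoned that turning two pi bonds into two sigma bonds would be strongly favourable, and that the four-membered ring would give some of that back. It expected a clearly exothermic step.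

Before any number, we need a convention: the level is ωB97M-V/def2-TZVP//B3LYP-D3(BJ)/def2-SVP in the gas phase and the energies are given in electronic energy, unless something else is named; a barrier is counted from the separated molecules. On that footing, the calculation gives a barrier of 22.1 kcal/mol in electronic energy above the separated molecules at ωB97M-V/def2-TZVP//B3LYP-D3(BJ)/def2-SVP in the gas phase. The blind forecast of 30.0 kcal/mol for the barrier in electronic energy above the separated molecules at ωB97M-V/def2-TZVP//B3LYP-D3(BJ)/def2-SVP in the gas phase lies 7.9 kcal/mol over the calculated value. Between the two ends of the step, the computed result is a reaction energy of -35.2 kcal/mol in electronic energy between the separate, relaxed molecules of the two sides at ωB97M-V/def2-TZVP//B3LYP-D3(BJ)/def2-SVP in the gas phase. For the overall step, the blind forecast of -22.0 kcal/mol for the reaction energy in electronic energy between the separate, relaxed molecules of the two sides at ωB97M-V/def2-TZVP//B3LYP-D3(BJ)/def2-SVP in the gas phase lies 13.2 kcal/mol over the calculated value.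

Now keep the same saddle point and change the kind of energy. The first move brings a barrier of 23.8 kcal/mol in electronic energy with zero-point energy above the separated molecules at ωB97M-V/def2-TZVP//B3LYP-D3(BJ)/def2-SVP in the gas phase. The enthalpy of activation is the enthalpy of the saddle point minus that of the separated molecules. For this step the calculation arrives at a barrier of 23.1 kcal/mol in enthalpy above the separated molecules at ωB97M-V/def2-TZVP//B3LYP-D3(BJ)/def2-SVP in the gas phase. The move to free energy brings a barrier of 36.3 kcal/mol in free energy (harmonic, 1 atm) above the separated molecules at ωB97M-V/def2-TZVP//B3LYP-D3(BJ)/def2-SVP in the gas phase. A different treatment of the vibrations gives a barrier of 36.9 kcal/mol in free energy (low modes after Grimme, 1 atm) above the separated molecules at ωB97M-V/def2-TZVP//B3LYP-D3(BJ)/def2-SVP in the gas phase. The standard state is the remaining choice, and it leads to a barrier of 34.4 kcal/mol in free energy (harmonic, 1 M) above the separated molecules at ωB97M-V/def2-TZVP//B3LYP-D3(BJ)/def2-SVP in the gas phase. With both choices made, the calculation reaches a barrier of 35.0 kcal/mol in free energy (low modes after Grimme, 1 M) above the separated molecules at ωB97M-V/def2-TZVP//B3LYP-D3(BJ)/def2-SVP in the gas phase.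

Next, we vary the method alone, and keeping the structures of the saddle point and of the minima on both sides as B3LYP-D3(BJ)/def2-SVP gave them, the barrier in electronic energy above the separated molecules in the gas phase is 17.3 kcal/mol at B3LYP-D3(BJ)/def2-SVP, 21.1 kcal/mol at B3LYP/6-31G(d), 20.3 kcal/mol at B3LYP-D3(BJ)/def2-TZVP, 23.3 kcal/mol at ωB97X-D/6-311+G(d,p) and 22.1 kcal/mol at ωB97M-V/def2-TZVP. Taking these one at a time, in electronic energy in the gas phase, the change from B3LYP-D3(BJ)/def2-SVP to B3LYP/6-31G(d)//B3LYP-D3(BJ)/def2-SVP raises the barrier, counted from the separated molecules, by 3.7 kcal/mol. Likewise, in electronic energy in the gas phase, the change from B3LYP-D3(BJ)/def2-SVP to B3LYP-D3(BJ)/def2-TZVP//B3LYP-D3(BJ)/def2-SVP raises the barrier, counted from the separated molecules, by 2.9 kcal/mol. The third comparison is this one: in electronic energy in the gas phase, the change from B3LYP-D3(BJ)/def2-SVP to ωB97X-D/6-311+G(d,p)//B3LYP-D3(BJ)/def2-SVP raises the barrier, counted from the separated molecules, by 6.0 kcal/mol.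

Finally comes the surrounding medium, where going from the gas phase to a conductor-like polarizable continuum model of acetonitrile at B3LYP-D3(BJ)/def2-SVP, in electronic energy, moves the barrier, counted from the separated molecules, by 0.6 kcal/mol, which counts as about the same. In the remaining two cases, going from the gas phase to a conductor-like polarizable continuum model of toluene at B3LYP-D3(BJ)/def2-SVP, in electronic energy, moves the barrier, counted from the separated molecules, by 0.2 kcal/mol, which counts as about the same, and going from the gas phase to the SMD (solvation model based on density) continuum model of toluene at B3LYP-D3(BJ)/def2-SVP, in electronic energy, moves the barrier, counted from the separated molecules, by 0.2 kcal/mol, which counts as about the same.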